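`C[C:9](=[O:6])/[CH:7]=[CH:3]\[O:4][CH:5]=O`

Both reactions keep the same five-atom chain, O4, C3, C7, C9 and O6, with a methyl group on C9, and both carry the same carbonyl carbon, C5, from one oxygen end of that chain to the other. For the hydrogen member the step is drawn as `C[C:9](=[O:6])/[CH:7]=[CH:3]\[O:4][CH:5]=O>>C/[C:9]([O:6][CH:5]=O)=[CH:7]/[CH:3]=[O:4]`. O6-C5 forms and O4-C5 breaks in the same step. Along the chain, C3-O4 rises to a double bond, C9-C7 rises to a double bond, O6-C9 drops to a single bond and C7-C3 drops to a single bond.

One thing differs, the group on C5: hydrogen in the reaction above, 4-(methoxycarbonyl)phenyl in the second member, whose reactant is `COC(=O)c1ccc([C:5](=O)[O:4]/[CH:3]=[CH:7]\[C:9](C)=[O:6])cc1`. That group stands directly on the atom at which O6-C5 forms and O4-C5 breaks. What does this exchange at the reacting carbon do to the barrier? What becomes of the two bonds at C5 at the transition state, and where does each reaction end?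

Energies now enter the account: what follows is electronic energy at ωB97M-V/def2-TZVP on geometries from B3LYP-D3(BJ)/def2-SVP in the gas phase wherever nothing else is named, with each barrier counted from the reactant at its lowest located minimum. On the question of the barrier, from the hydrogen member to the 4-(methoxycarbonyl)phenyl member the barrier in electronic energy above the reactant at its lowest located minimum at ωB97M-V/def2-TZVP//B3LYP-D3(BJ)/def2-SVP in the gas phase goes up by 4.1 kcal/mol, from 15.9 kcal/mol to 20.0 kcal/mol.

Take O6-C5, the bond under construction at the carbon that carries the group. O6-C5 at the transition state of the 4-(methoxycarbonyl)phenyl member, 1.75 Å, is longer than that bond at the transition state of the hydrogen member, 1.71 Å. The companion question concerns O4-C5, the bond being given up at that same carbon. O4-C5 at the transition state of the 4-(methoxycarbonyl)phenyl member, 1.75 Å, is longer than that bond at the transition state of the hydrogen member, 1.70 Å. How do the two lengths stand inside each member? For the two reactions in turn, O6-C5 at the transition state of the hydrogen member, 1.71 Å, and O4-C5, 1.70 Å, are about the same, and O6-C5 at the transition state of the 4-(methoxycarbonyl)phenyl member, 1.75 Å, and O4-C5, 1.75 Å, are about the same.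

How far has each of these bonds travelled between its reactant and product values? Bond orders are Wiberg bond orders in the IAO basis, at B3LYP-D3(BJ)/def2-SVP. On that scale, the two members are about the same in the share of its change in bond order that O6-C5 has made and the share of its change in bond order that O4-C5 has made, all at the transition state. For the position along the path, the transition state is central in both members.

Where does each step end relative to its reactant? The reaction energy in electronic energy between the separate, relaxed molecules of the two sides at ωB97M-V/def2-TZVP//B3LYP-D3(BJ)/def2-SVP in the gas phase for the 4-(methoxycarbonyl)phenyl member, 5.5 kcal/mol, is higher than that for the hydrogen member, 2.7 kcal/mol. Last stands the pair of barriers from the geometry's own method: the barrier in electronic energy above the reactant at its lowest located minimum at B3LYP-D3(BJ)/def2-SVP in the gas phase for the 4-(methoxycarbonyl)phenyl member, 18.9 kcal/mol, is higher than that for the hydrogen member, 14.5 kcal/mol.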